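Seeing `[H]/N=[CH:6]\[CH2:9][CH2:2][OH:3]>>[CH2:2]=[CH2:9].[H]/N=[CH:6]\[OH:3]`, the forecaster thought at once of a four-center fragmentation. It reasoned that O3 would migrate from C2 onto the imine carbon C6 in a single move. The forecaster expected the C9-C6 bond to break in that same move, and it expected C2-C9 to become the double bond of ethylene.

What do the drawn structures themselves fix? In `[H]/N=[CH:6]\[CH2:9][CH2:2][OH:3]` a chain runs from the imine carbon C6 through C9 and C2 to the hydroxyl oxygen O3. The bond C6-O3 forms, C9-C6 breaks and C2-O3 breaks, while C2-C9 rises to a double bond. The fragments are `C=C` and `[H]/N=[CH:6]\[OH:3]`. The imine carbon-nitrogen double bond is drawn on both sides, and O3 keeps its hydrogen in both drawings.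

How high should such a step climb? The forecaster reasoned that a four-center shift of this kind would be strongly disfavored as a synchronous path. It argued that polarization would give some relief. The imine carbon should be electrophilic, and the migrating oxygen should donate lone-pair density to it as C2-O3 stretched. That relief was expected to bring the barrier below that of a purely hydrocarbon four-center shift. The forecaster still expected a barrier above those of six-center pericyclic steps, since two bonds would have to break at once.

How far should the bonds stretch at the top of the path? The forecaster reasoned that both breaking bonds would be considerably stretched, since the new bond at C6 would have to be substantially formed before the fragments could separate. It expected C9-C6 to end up a little longer than C2-O3 there.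

What should the transition state look like as a whole? The forecaster assumed that both fragments would be roughly half formed there, and it judged the transition state to be central.

The calculation locates a structure with a single imaginary frequency of 724i cm-1. The height comes first, and energies are given in electronic energy at ωB97M-V/def2-TZVP//B3LYP-D3(BJ)/def2-SVP in the gas phase, unless something else is named, and a barrier is counted from the minimum at the reactant end of the path. The calculation gives a barrier of 79.4 kcal/mol in electronic energy above the minimum at the reactant end of the path at ωB97M-V/def2-TZVP//B3LYP-D3(BJ)/def2-SVP in the gas phase. The blind forecast of 62.0 kcal/mol for the barrier in electronic energy above the minimum at the reactant end of the path at ωB97M-V/def2-TZVP//B3LYP-D3(BJ)/def2-SVP in the gas phase was 17.4 kcal/mol too low. For the whole step, the path carries a reaction energy of 9.9 kcal/mol in electronic energy between the minima at the two ends of the path at ωB97M-V/def2-TZVP//B3LYP-D3(BJ)/def2-SVP in the gas phase.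

What of the carbon-carbon bond that breaks? The optimised structures have C9-C6 at 1.51 Å at the reactant end of the path and C9-C6 at 1.78 Å at the transition state. On this distance, the forecast of 2.15 Å for C9-C6 was 0.37 Å too long.

The bond between oxygen and C2 is the next one to look at. Along the path the calculation places C2-O3 at 1.41 Å at the reactant end of the path and C2-O3 at 1.91 Å at the transition state. The forecast of 2.05 Å for C2-O3 was 0.14 Å too long, which counts as a hit. The guess that C9-C6 would be longer than C2-O3 at the transition state did not hold. The bond that forms appears with C6-O3 at 1.61 Å and C6-O3 at 1.35 Å at the product end of the path.

How far has each bond come on the way across? For this question, by bond order is meant the Wiberg bond order in the IAO basis, by charge the IAO charge, at B3LYP-D3(BJ)/def2-SVP. The calculation assigns C6-O3 with a bond order of 0.64 at the transition state, C9-C6 with a bond order of 0.63 and C2-O3 with a bond order of 0.43. The carbon-carbon bond of the coming ethylene stands as C2-C9 with a bond order of 1.27. In terms of progress, C6-O3 has covered 60% of the way to its product bond order, C9-C6 has covered 38% of the way to its product bond order and C2-O3 has covered 57% of the way to its product bond order.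

What does the motion across the top look like? C6-O3 makes up 31% of the stretching of the three forming and breaking bonds in the imaginary mode, C9-C6 makes up 30% of the stretching of the three forming and breaking bonds in the imaginary mode and C2-O3 makes up 39% of the stretching of the three forming and breaking bonds in the imaginary mode. Over the whole path, the path runs in one stage. The three forming and breaking bonds have made 51% of their change in bond order on average at the transition state, and the blind forecast that the transition state would be central holds: the saddle point is central.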